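Question: for the ring opening `C[CH:5]1[C:3](=O)[C:7](N)=[C:2]1O>>C/[CH:5]=[C:2](\O)[C:7](N)=[C:3]=O`, what would one forecast from the drawings alone for the barrier, for the length of the breaking bond at the saddle point and for the position of the transition state, and what does the calculation say to each guess?

The forecaster could see the two structures, the list of bonds that change, and the level and medium to be used. No energy, no distance and no bond order of the calculation was in view.

The drawings themselves say this. The reactant `C[CH:5]1[C:3](=O)[C:7](N)=[C:2]1O` is a ring of four carbon atoms, C5, C3, C7 and C2. C5 carries a methyl group and a hydrogen, C3 is a carbonyl carbon, C7 bears an amino group and C2 a hydroxyl group. On the way to `C/[CH:5]=[C:2](\O)[C:7](N)=[C:3]=O` the ring bond C5-C3 breaks. C5-C2 rises to a double bond, C2-C7 drops to a single bond, and C3-C7 rises to a double bond, so that C3 ends up doubly bonded to both its oxygen and C7. The reacting atoms are the four ring atoms.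

On the barrier, the forecaster reasoned that the amino and hydroxyl groups on the ring double bond should act as donors and should make the framework more willing to release the sigma bond. The hydroxyl group was expected to end in conjugation with the new double bond, which the forecaster thought stabilizing, while the hydrogen on C5 was expected to give no special electronic help. From this the forecaster expected a barrier somewhat below that of an unsubstituted parent ring.

On the geometry, the forecaster reasoned that the breaking bond should start as an ordinary single bond and should have to stretch considerably while the rotation of the ring ends was only partly complete. The forecaster thought that this should put the saddle point midway between closed ring and open chain, and called it central.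

Now the calculation. The geometry shows C5-C3 measuring 1.57 Å at the reactant end of the path and then C5-C3 measuring 2.20 Å at the transition state. For what follows, bond orders are Wiberg bond orders in the IAO basis and charges are IAO charges. The saddle point has a C5-C3 bond order of 0.37 at the transition state, and C5-C3 has made 62% of its change in bond order. The three other ring bonds show a C5-C2 bond order of 1.31, a C2-C7 bond order of 1.26 and a C3-C7 bond order of 1.31. As for the course of the path, along the path the bonds change in one stage. The two ends of the breaking bond can be followed by their charges: C5 goes from a charge of -0.17 e on C5 at the reactant end of the path to a charge of -0.27 e on C5 at the transition state. C3 goes from a charge of 0.35 e on C3 at the reactant end of the path to a charge of 0.36 e on C3 at the transition state.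

For the energies, the level is B3LYP-D3(BJ)/def2-SVP in the gas phase and the energies are given in electronic energy, unless something else is named; a barrier is counted from the minimum at the reactant end of the path. This level of theory gives a barrier of 26.0 kcal/mol and a reaction energy of 11.0 kcal/mol between the minima at the two ends of the path at B3LYP-D3(BJ)/def2-SVP.

The guesses can now be taken one by one. On the energy, the blind forecast of 26.0 kcal/mol for the barrier at B3LYP-D3(BJ)/def2-SVP came out exactly right, which counts as a hit. On the breaking bond, the blind forecast of 2.10 Å for C5-C3 at the transition state came out 0.10 Å too short, which counts as a hit. On the place of the saddle point along the path, the blind forecast that the transition state would be central does not hold: this is a late transition state.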